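`CC/[CH:7]=[CH:2]/C(=[OH+])/[CH:1]=[CH:3]/C(F)(F)F`

Which bonds have to be made and broken among C7, C2, C1 and C3 in `CC/[CH:7]=[CH:2]/C(=[OH+])/[CH:1]=[CH:3]/C(F)(F)F>>CC[C@@H:7]1[CH+:2]C(O)=[CH:1][C@H:3]1C(F)(F)F`? One new bond has to be made, C7-C3, and no bond breaks outright. C7-C2 drops to a single bond, and C1-C3 drops to a single bond.

The step drawn here, read from left to right, is a Nazarov cyclisation.

What is the reactant? It is an open-chain cation. Its central carbon carries an oxygen with one hydrogen, joined to that carbon by a double bond, and the positive charge is drawn on this oxygen. A carbon-carbon double bond stands on each side of the central carbon: C2 and C7 on one side, C1 and C3 on the other. Both of these double bonds are drawn trans.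

What sits at the reacting atoms? C7 bears an ethyl group and one hydrogen. C3 bears a trifluoromethyl group and one hydrogen. C2 and C1 each bear one hydrogen, and each is bonded to the central carbon.

What is new in the product? A five-membered carbon ring now stands, closed by the new C7-C3 bond, and it holds C7, C2, the oxygen-bearing carbon, C1 and C3. C7 and C3 are drawn as stereocentres, with the ethyl group on C7 and the trifluoromethyl group on C3. The positive charge is drawn on C2. The oxygen is a hydroxyl group, and the ring's one double bond joins its carbon to C1.

Counted from the reactant at its lowest located minimum: electronic energies, gas phase, geometries from B3LYP-D3(BJ)/def2-SVP throughout. From B3LYP/def2-SVP to B3LYP-D3(BJ)/def2-SVP this step's barrier goes from 25.2 kcal/mol to 22.6 kcal/mol: by -2.6 kcal/mol. The 130 steps of its class computed alike show -1.5 kcal/mol in the median for that change, eight of ten between -2.3 kcal/mol and -0.6 kcal/mol: this step lies under the lower end of that span. Add the class's median to a barrier at B3LYP/def2-SVP: in eight of ten or more of these steps the sum lay within 0.9 kcal/mol of the barrier at B3LYP-D3(BJ)/def2-SVP; on a next step of the class allow for as much. On this step itself 25.2 kcal/mol with the median added gives 23.7 kcal/mol, 1.1 kcal/mol from the 22.6 kcal/mol at B3LYP-D3(BJ)/def2-SVP: outside that allowance; taken as it is, the barrier at B3LYP/def2-SVP misses that at B3LYP-D3(BJ)/def2-SVP by 2.6 kcal/mol; this step is one of the 130 steps counted.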